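`CC(C)CS(=O)(=O)[N:5]=[S@:7](C)[CH2:1][CH:3]=[CH2:9]`

The bond to be made is C9-N5 and the bond to be broken is C1-S7 in the step `CC(C)CS(=O)(=O)[N:5]=[S@:7](C)[CH2:1][CH:3]=[CH2:9]>>CC(C)CS(=O)(=O)[N:5]([CH2:9][CH:3]=[CH2:1])[S:7]C`. In the reactant, S7 carries the methyl group, the allyl chain through C1 and a link to N5, while N5 carries the sulfonyl group. In the product, N5 carries the sulfonyl group, S7 and the allyl chain, and S7 keeps its methyl group. C1 leaves S7 and C9 joins N5, so the chain ends up bound by its opposite end. Along the chain, C3-C1 rises to a double bond and C9-C3 drops to a single bond; outside the chain, N5-S7 also drops to a single bond. As drawn, from left to right, this step is a [2,3] rearrangement of an allyl sulfilimine to an N-allyl sulfenamide.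

The drawn structures leave the energies open. The saddle point and the minima on both sides were optimised at B3LYP-D3(BJ)/def2-SVP, and each other level in this discussion is a single point on those geometries. How high does the saddle point stand at the level of its own geometry, and what energy separates reactant and product? How far does each number differ when the basis set changes, and how far when the functional changes with it?

Here the level is B3LYP-D3(BJ)/def2-SVP in the gas phase, energies are told in electronic energy and a barrier is measured from the reactant at its lowest located minimum, save where something else is named. The step has a barrier of 9.4 kcal/mol above the reactant at its lowest located minimum, in electronic energy at B3LYP-D3(BJ)/def2-SVP in the gas phase. For the step as a whole, the calculation finds a reaction energy that comes to -26.5 kcal/mol between the reactant and the product, each at its lowest located minimum, in electronic energy at B3LYP-D3(BJ)/def2-SVP in the gas phase.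

The next single point, B3LYP-D3(BJ)/6-31G(d), swaps the basis set and keeps the rest of the name. That single point returns a barrier of 9.3 kcal/mol above the reactant at its lowest located minimum, in electronic energy at B3LYP-D3(BJ)/6-31G(d)//B3LYP-D3(BJ)/def2-SVP in the gas phase. For the step as a whole, it returns a reaction energy that comes to -24.5 kcal/mol between the reactant and the product, each at its lowest located minimum, in electronic energy at B3LYP-D3(BJ)/6-31G(d)//B3LYP-D3(BJ)/def2-SVP in the gas phase. Set against B3LYP-D3(BJ)/def2-SVP, B3LYP-D3(BJ)/6-31G(d)//B3LYP-D3(BJ)/def2-SVP moves the barrier, counted from the reactant at its lowest located minimum, by 0.1 kcal/mol: the two values count as about the same; both barriers are in electronic energy in the gas phase.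

What happens to these numbers with another functional and another basis set at once? The last single point brings both. Its answer for the saddle point is a barrier of 13.8 kcal/mol above the reactant at its lowest located minimum, in electronic energy at M06-2X/6-311+G(d,p)//B3LYP-D3(BJ)/def2-SVP in the gas phase. For the step as a whole, it returns a reaction energy that comes to -26.2 kcal/mol between the reactant and the product, each at its lowest located minimum, in electronic energy at M06-2X/6-311+G(d,p)//B3LYP-D3(BJ)/def2-SVP in the gas phase. Set against B3LYP-D3(BJ)/def2-SVP, M06-2X/6-311+G(d,p)//B3LYP-D3(BJ)/def2-SVP raises the barrier, counted from the reactant at its lowest located minimum, by 4.4 kcal/mol; both barriers are in electronic energy in the gas phase. Outside that comparison, for steps much like this one the more reliable ωB97M-V/def2-TZVP puts the reaction energy about 7 kcal/mol higher than M06-2X/6-311+G(d,p) does, which would make it about -19 kcal/mol for this step. ωB97M-V/def2-TZVP also gives this step a barrier of 18.8 kcal/mol.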